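What happens, bond by bond, along the path of the step `COc1cc[n:1]cc1.C1CC[CH:2]([Br:9])C1>>COc1cc[n+:1]([CH:2]2CCCC2)cc1.[Br-:9]`, and how high is its barrier?

N1 is a ring nitrogen with a ring carbon on either side, and a methoxy group stands on the ring carbon across from it. C2 bears Br9 and two ring carbons. The ring of the azine has six members, and the carbon ring of the bromide has five. The step forms N1-C2 and breaks C2-Br9: N1 carries a positive charge in `COc1cc[n+](C2CCCC2)cc1`, and Br9 stands alone as `[Br-]`. As drawn, from left to right, this step is a Menshutkin-type alkylation of an azine at nitrogen by an alkyl halide.

From the structures one would expect N1 to attack C2 from the side opposite to Br9. The forecaster reasoned that no intermediate would form and that the path would run over a single saddle in one stage. The methoxy group should push electron density onto N1, which would make N1 a better nucleophile and lower the barrier. The two ring carbons beside C2 should resist the flattening at C2, and bromide should be only a moderate leaving group; both should raise the barrier. The forecaster reasoned from these opposing effects to a figure for the barrier. The forecaster reasoned that C2 would have to release Br9 and flatten before N1 could bond, so that C2-Br9 would change earlier than N1-C2. The forecaster argued that charge separation would be costly, and it concluded that the transition state should sit near the middle of the path.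

Now the path. The level is B3LYP-D3(BJ)/ma-def2-SVP (with p functions on hydrogen) in a conductor-like polarizable continuum model of acetonitrile and the energies are given in electronic energy, unless something else is named; a barrier is counted from the complex of the two partners; the geometries were optimised in that medium too. By bond order is meant the Wiberg bond order in the IAO basis, by charge the IAO charge. Start with N1, C2 and Br9 on the computed path: at 1% of the stretch of the path in which the bonds change the electronic energy at B3LYP-D3(BJ)/ma-def2-SVP (with p functions on hydrogen) in a conductor-like polarizable continuum model of acetonitrile is 7.6 kcal/mol above the complex of the two partners, with N1-C2 at 2.87 Å (bond order 0.02), C2-Br9 at 2.19 Å (0.82).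

Where does the transition state lie? The transition state comes at 40% of the stretch of the path in which the bonds change. The blind forecast that the transition state would be central does not hold: the two forming and breaking bonds have made 38% of their change in bond order at the transition state, on average: by that measure (under 40% early, over 60% late) it is early; where it lies on the way, in per cent of the stretch, is another measure.

How high is the climb? The calculation gives a 20.2 kcal/mol barrier in electronic energy above the complex of the two partners at ωB97M-V/def2-TZVP//B3LYP-D3(BJ)/ma-def2-SVP (with p functions on hydrogen) in a conductor-like polarizable continuum model of acetonitrile. Beside it stands a 15.4 kcal/mol barrier in electronic energy above the complex of the two partners at B3LYP-D3(BJ)/ma-def2-SVP (with p functions on hydrogen) in a conductor-like polarizable continuum model of acetonitrile. The blind forecast of 26.0 kcal/mol for the barrier in electronic energy above the complex of the two partners at B3LYP-D3(BJ)/ma-def2-SVP (with p functions on hydrogen) in a conductor-like polarizable continuum model of acetonitrile came out 10.6 kcal/mol too high.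

Do N1-C2 and C2-Br9 change together or one after the other? The blind forecast that C2-Br9 would change before N1-C2 along the path holds: along the path N1-C2 lags behind C2-Br9. C2-Br9 reaches half of its change at 36% of the stretch of the path in which the bonds change, and N1-C2 reaches half of its change at 64% of that stretch. As for the shape of the path, the blind forecast that the path would run in one stage holds: the path has a single stage.

Then N1, C2 and Br9 again on that path: at 51% of the stretch of the path in which the bonds change the electronic energy at B3LYP-D3(BJ)/ma-def2-SVP (with p functions on hydrogen) in a conductor-like polarizable continuum model of acetonitrile is 14.3 kcal/mol above the complex of the two partners, with N1-C2 at 2.30 Å (bond order 0.31), C2-Br9 at 2.79 Å (0.25). At 51% of that stretch the path is not yet at its end: the energy there lies 38.7 kcal/mol above the minimum at the product end of the path. The path has a reaction energy in electronic energy between the minima at the two ends of the path at B3LYP-D3(BJ)/ma-def2-SVP (with p functions on hydrogen) in a conductor-like polarizable continuum model of acetonitrile that comes to -24.4 kcal/mol.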